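Which groups sit on or next to the reacting atoms? In the reaction `C[c:8]1[nH][c:5](N)[cH:2][c:7]1O>>C[C:8]12N[C@@:5]1(N)[CH:2]=[C:7]2O`, C8 carries a methyl group, C5 an amino group, C7 a hydroxyl group and C2 a hydrogen.

The steps of one class all share one pattern of changing bonds between the same elements; in this step a carbon-carbon bond forms, an aromatic carbon-carbon bond becomes a double bond, two aromatic carbon-carbon bonds become single bonds and two aromatic carbon-nitrogen bonds become single bonds; the members are steps that start from one molecule, taken from two public data sets and computed anew. Of a structure only the changing bonds, and which of them have an atom in common, decide on membership; 9 non-hydrogen atoms is the largest member's size.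

What is the reactant? It is a substituted pyrrole, `C[c:8]1[nH][c:5](N)[cH:2][c:7]1O`: a five-membered ring of four carbons and one nitrogen that bears a hydrogen. The nitrogen is bonded to C8 and C5, and the path between those two carbons on the other side of the ring runs through C2 and C7.

Which bonds change? C5 and C8 share no bond in the reactant, and C5-C8 forms across the ring. Drawn with alternating bonds, the ring has its double bonds at C7-C8 and C5-C2. C7-C8 drops to a single bond, C5-C2 drops to a single bond, and C7-C2 rises to a double bond.

What is new in the product? `C[C:8]12N[C@@:5]1(N)[CH:2]=[C:7]2O` has two rings that share the new bond C5-C8: a three-membered ring of C5, C8 and the nitrogen, and a four-membered ring of C5, C2, C7 and C8. C5 and C8 each now bear four non-hydrogen atoms, among them the amino group on C5 and the methyl group on C8. The double bond of the four-membered ring carries the hydroxyl group on C7 and the hydrogen on C2.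

In this class one molecule passes through the saddle point; level, geometries and harmonic frequencies: B3LYP-D3(BJ)/def2-SVP; an ideal gas, 298.15 K, 1 atm; barriers count from the minimum at the reactant end of the path. From electronic to Gibbs free energy a barrier adds three changes: zero-point energy, thermal enthalpy, and entropy times minus the temperature. This step's barrier is 83.8 kcal/mol in electronic energy and 83.6 kcal/mol in free energy: a correction of -0.2 kcal/mol. 58 of this class's steps give a median correction of -1.8 kcal/mol; their middle four fifths span -2.8 kcal/mol to -0.9 kcal/mol; the step told here lies over that range. To estimate a further step of this class, take 1.8 kcal/mol off its electronic barrier and expect to be within 1.0 kcal/mol, as for at least four in five counted steps. 83.8 kcal/mol less 1.8 kcal/mol leaves 82.0 kcal/mol; computed: 83.6 kcal/mol; the gap, 1.6 kcal/mol, lies outside the margin.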